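What can be trusted before any calculation? Take the drawing: `C[Si](C)(C)[C:6]1=[CH:2][CH:5]=[CH:9][C@@H:8]1[SiH3:7]>>C[Si](C)(C)[C@@:6]1([SiH3:7])[CH:2]=[CH:5][CH:9]=[CH:8]1`. On the left, the five-membered ring has one saturated corner, C8, which carries a hydrogen and the silyl group with Si7. The next ring atom, C6, carries the trimethylsilyl group and no hydrogen. The two silicon groups therefore sit on neighbouring ring carbons. C6 is doubly bonded to C2, C5 is doubly bonded to C9, and C9 closes the ring back to C8. On the right, the ring still has five carbons, but the saturated corner is now C6, and it holds both silicon groups. C8 keeps its hydrogen and is now part of a double bond.

Which bonds must change, going by these two structures? Si7-C6 forms and Si7-C8 breaks. C8-C9 rises to a double bond, and C2-C5 rises to a double bond. C6-C2 drops to a single bond, and C5-C9 drops to a single bond. The silicon leaves one ring carbon for its neighbour, and the two ring double bonds move by one position.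

The step drawn here, read from left to right, is a [1,5]-sigmatropic shift of a silyl group around a cyclopentadiene ring.

What should one suppose about the path from the structures alone? The forecaster reasoned that a large, polarizable silicon with low-lying empty orbitals could bridge C6 and C8 in a three-center arrangement. It reasoned that no charge separation would develop and no intermediate could form, so the path should run in one stage through a single transition state. The silicon was expected to sit roughly midway between C6 and C8 there, which would make the transition state central. The forecaster reasoned that the migrating silicon would be bonded to C6 and C8 at once, so the two bonds should change together. It expected the easy passage of silicon across the ring to keep the barrier low, and it expected the trimethylsilyl group on C6 to add something to that barrier.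

All of this is still unproven. Four things need checking: the number of stages, the height of the barrier, the place of the transition state and the sequence of the two silicon bonds. For the energies from here on, energies are given in electronic energy at B3LYP-D3(BJ)/def2-SVP in the gas phase, unless something else is named, and a barrier is counted from the minimum at the reactant end of the path. For the bonds, bond orders are Wiberg bond orders in the IAO basis and charges are IAO charges.

What is there to look at near the reactant side of the path? The silicon Si7 and its two ring carbons are the atoms to watch.

1% into the stretch of the path in which the bonds change, the electronic energy at B3LYP-D3(BJ)/def2-SVP in the gas phase stands at 2.9 kcal/mol above the minimum at the reactant end of the path; Si7-C6 is 2.60 Å long (bond order 0.07), Si7-C8 is 1.93 Å long (0.78).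

Is there one climb to a single saddle point, or does an intermediate lie somewhere on the way?

The blind forecast that the path would run in one stage holds: the path runs in one stage.

How high is that saddle point? The calculation finds a barrier in electronic energy above the minimum at the reactant end of the path at B3LYP-D3(BJ)/def2-SVP in the gas phase that comes to 12.5 kcal/mol. Beside it stands a barrier in electronic energy above the minimum at the reactant end of the path at ωB97M-V/def2-TZVP//B3LYP-D3(BJ)/def2-SVP in the gas phase that comes to 10.5 kcal/mol. The blind forecast of 16.0 kcal/mol for the barrier in electronic energy above the minimum at the reactant end of the path at B3LYP-D3(BJ)/def2-SVP in the gas phase came out 3.5 kcal/mol too high.

Where along the stretch does the saddle point lie? The transition state lies at 44% of the stretch of the path in which the bonds change. The blind forecast that the transition state would be central holds: judged by how far the bond changes have come, the transition state is central.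

What do Si7 and its two ring carbons look like just past the saddle point?

49% into the stretch of the path in which the bonds change, the electronic energy at B3LYP-D3(BJ)/def2-SVP in the gas phase stands at 11.9 kcal/mol above the minimum at the reactant end of the path; Si7-C6 is 2.12 Å long (bond order 0.49), Si7-C8 is 2.17 Å long (0.38). The point at 49% of that stretch is not the path's end: its energy stands 15.7 kcal/mol above the minimum at the product end of the path. The step as a whole has a -3.8 kcal/mol reaction energy in electronic energy between the minima at the two ends of the path at B3LYP-D3(BJ)/def2-SVP in the gas phase.

Does one of the two silicon bonds change ahead of the other? Si7-C6 reaches half of its change at 46% of the stretch of the path in which the bonds change, and Si7-C8 reaches half of its change at 46% of that stretch. The blind forecast that the two bonds would change together along the path is left without a verdict here.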